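Which groups sit on the reacting atoms? The step as drawn is `CC(=O)[C:8]#[N+:3][O-:5].C[C:7]#[C:4]Br>>CC(=O)[c:8]1[n:3][o:5][c:4](Br)[c:7]1C`. The step drawn here, read from left to right, is a 1,3-dipolar cycloaddition of a nitrile oxide to an alkyne.

What does the nitrile oxide bring? Its reacting chain runs from C8 through N3 to O5. C8 is triply bonded to N3, N3 carries the formal positive charge, and O5, singly bonded to N3, carries the formal negative charge. C8 bears an acetyl group, which puts a carbonyl carbon directly next to this reacting carbon.

What does the alkyne bring? Here C7 is triply bonded to C4. C7 bears a methyl group and C4 bears a bromine atom, and neither alkyne carbon carries a hydrogen.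

Which atoms meet? Two bonds form. C8-C7 joins the carbon with the acetyl group to the carbon with the methyl group, and O5-C4 joins the oxygen to the carbon with the bromine. At the saddle point the reacting atoms C8, N3, O5, C4 and C7 form a ring of five atoms.

What becomes of the bonds already there? C8-N3 and C7-C4 are both triple on the left of the arrow and are no longer triple on the right, where each is drawn as a ring bond. N3-O5 is drawn as a single bond on the left and as a ring bond on the right.

What is new in the product? `CC(=O)c1noc(Br)c1C` holds a five-membered ring of three carbons, one nitrogen and one oxygen, free of formal charges, with the acetyl group, the methyl group and the bromine on its three carbons.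

Counted from the separated molecules: electronic energies, gas phase, geometries from B3LYP-D3(BJ)/def2-SVP throughout. This step's barrier reads 18.6 kcal/mol at M06-2X/def2-TZVP and 15.8 kcal/mol at ωB97M-V/def2-TZVP, a move by -2.8 kcal/mol. For that change the class's median is -2.9 kcal/mol over 107 steps computed alike; eight of ten lie between -3.8 kcal/mol and -1.5 kcal/mol; this step lies inside that span. Add the class's median to a barrier at M06-2X/def2-TZVP: in eight of ten or more of these steps the sum lay within 1.4 kcal/mol of the barrier at ωB97M-V/def2-TZVP; on a next step of the class allow for as much. For this step too the sum came within the allowance: 15.7 kcal/mol, 0.1 kcal/mol from its barrier at ωB97M-V/def2-TZVP.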